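Bonds to make and break in `C[C:6](N)([OH:9])[O:5][CH:1]=O>>C[C:6](N)=[O:5].O=[CH:1][OH:9]`: C1-O9 forms, while C1-O5 and C6-O9 break. A class means here the same pattern of bonds that form, break or change their order, between the same elements; its members are steps of two public data sets, computed anew. Reading the drawing the way I read any substrate, I start with the reactant, `C[C:6](N)([OH:9])[O:5][CH:1]=O`, a single neutral molecule with no formal charges. C6 carries four single bonds: one to a methyl group, one to an amino group, one to the hydroxyl oxygen O9 and one to O5. C1 is the carbon of a formate ester and carries one hydrogen, a doubly bonded oxygen and O5. So O5 is the bridge between the two carbons, while O9 is attached to C6 and to its own hydrogen. In plain bench terms, this is a swap of oxygens between two carbons: O9 goes over to C1, and O5 gives up C1 and stays on C6. C6-O5 rises to a double bond. The hydrogen on O9 is the same hydrogen on both sides of the arrow, and no bond to hydrogen is made or broken. The methyl and amino groups stay on C6, and the hydrogen and the doubly bonded oxygen stay on C1. At the saddle point, C1, O5, C6 and O9 form a ring of four atoms. One molecule goes in and two neutral molecules come out: acetamide, `C[C:6](N)=[O:5]`, with its new carbonyl at C6, and formic acid, `O=[CH:1][OH:9]`, with O9 as the hydroxyl oxygen on C1. Gas phase, electronic energies, barriers from the minimum at the reactant end of the path; the geometries come from B3LYP-D3(BJ)/def2-SVP. At B3LYP/def2-SVP this step's barrier is 41.0 kcal/mol, at B3LYP-D3(BJ)/def2-SVP 41.1 kcal/mol: a move by +0.1 kcal/mol. The class's own record, 112 steps computed alike: a median move of -0.7 kcal/mol, eight of ten from -1.5 kcal/mol to -0.1 kcal/mol: this step lies over the upper end of that span. A next step of this class computed alike: its barrier at B3LYP/def2-SVP plus the class's median, give or take 0.8 kcal/mol, is what to expect at B3LYP-D3(BJ)/def2-SVP: it held in eight of ten or more of these steps. For this step the sum is 40.3 kcal/mol and the barrier at B3LYP-D3(BJ)/def2-SVP 41.1 kcal/mol: 0.8 kcal/mol apart, within the allowance; that allowance is the span's longer side: a step can lie beyond the nearer end of the span and within the allowance; with nothing added the two barriers lie 0.1 kcal/mol apart; this step is one of the 112 steps counted.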